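Each of the two doubly bonded carbons of the alkene `C/[CH:10]=[CH:7]/C`, C10 and C7, bears one methyl group, and this molecule is common to all four members. The second partner, `N#Cc1ccc([C:8](=[O:2])[O:5][OH:1])cc1`, carries the reacting end shared by the series: C8 holds the doubly bonded O2 and the singly bonded O5, O5 is joined to O1, and O1 carries H1. The varied group sits directly on C8, two bonds from O2 and from O5.

Written for the 4-cyanophenyl member, the reaction is `C/[CH:10]=[CH:7]/C.N#Cc1ccc([C:8](=[O:2])[O:5][OH:1])cc1>>C[C@@H:10]1[C@@H:7](C)[O:1]1.N#Cc1ccc([C:8]([OH:2])=[O:5])cc1`. Three bonds form, C10-O1, C7-O1 and H1-O2, and two break, O1-H1 and O1-O5. C10-C7 and C8-O2 drop to single bonds and O5-C8 rises to a double bond. The product `C[C@H]1O[C@@H]1C` contains a three-membered ring of two carbons and one oxygen, and the other product is the carboxylic acid `N#Cc1ccc(C(=O)O)cc1`.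

What differs lies beyond C8. In the 4-cyanophenyl member a six-membered carbon ring is bound to C8, with the cyano group in the para position of that ring. The 3,5-difluorophenyl member, `[O:2]=[C:8]([O:5][OH:1])c1cc(F)cc(F)c1`, has the same ring with fluorine atoms in its two meta positions. The pentafluorophenyl member, `[O:2]=[C:8]([O:5][OH:1])c1c(F)c(F)c(F)c(F)c1F`, has fluorine on all five free ring positions, including the two ortho positions. In the isopropyl member, `CC(C)[C:8](=[O:2])[O:5][OH:1]`, C8 bears a saturated carbon with two methyl groups. As drawn, the series therefore falls into three members with a ring carbon on C8 and one with a saturated carbon there.

How high is the barrier in each member, and which other quantity changes from member to member along with it? For the energies that now enter, the level is ωB97M-V/def2-TZVP//B3LYP-D3(BJ)/def2-SVP in the gas phase, the energies are given in electronic energy and a barrier is counted from the separated molecules, unless something else is named. Over the four peroxy acids, in rising order of the barrier in electronic energy above the separated molecules at ωB97M-V/def2-TZVP//B3LYP-D3(BJ)/def2-SVP in the gas phase: the pentafluorophenyl member, 17.0 kcal/mol; the 4-cyanophenyl member, 18.2 kcal/mol, and the 3,5-difluorophenyl member, 18.5 kcal/mol, about the same; the isopropyl member, 21.5 kcal/mol. The calculation finds a range of 4.5 kcal/mol between the lowest and the highest value of the barrier in electronic energy above the separated molecules at ωB97M-V/def2-TZVP//B3LYP-D3(BJ)/def2-SVP in the gas phase in the series.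

Now the reaction energies. In rising order of the reaction energy in electronic energy between the separate, relaxed molecules of the two sides at ωB97M-V/def2-TZVP//B3LYP-D3(BJ)/def2-SVP in the gas phase: the pentafluorophenyl member, -53.7 kcal/mol, and the 4-cyanophenyl member, -53.6 kcal/mol, and the 3,5-difluorophenyl member, -53.5 kcal/mol, about the same; the isopropyl member, -51.8 kcal/mol.

How far have the bonds come at the saddle point? The measure is bond order, and the bond orders are of Wiberg's kind, in the IAO basis, at B3LYP-D3(BJ)/def2-SVP. The transition state is early in all four members. Each member also has its own average over the reacting bonds. On average the several forming and breaking bonds stand at 23% of their change in bond order at the transition state of the pentafluorophenyl member, and on average the several forming and breaking bonds stand at 24% of their change in bond order at the transition state of the 4-cyanophenyl member. On average the several forming and breaking bonds stand at 25% of their change in bond order at the transition state of the 3,5-difluorophenyl member, and on average the several forming and breaking bonds stand at 27% of their change in bond order at the transition state of the isopropyl member.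

Within one member the reacting bonds stand at different points. O1-O5 has made 47% of its change in bond order, and at the transition state of the isopropyl member, O1-O5 is further along than O1-H1. The two new carbon-oxygen bonds can be compared in the same way: C10-O1 and C7-O1 are about equally far along at the transition state of the isopropyl member.

How evenly do the bonds change? The optimised structures have a synchronicity of 0.68 at the transition state of the pentafluorophenyl member and a synchronicity of 0.71 at the transition state of the 4-cyanophenyl member. The remaining two have a synchronicity of 0.71 at the transition state of the 3,5-difluorophenyl member and a synchronicity of 0.73 at the transition state of the isopropyl member.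

Distances at the transition state come next, beginning with a new carbon-oxygen bond. In rising order of the length of C10-O1 at the transition state: the isopropyl member, 2.08 Å; the 3,5-difluorophenyl member, 2.12 Å, and the pentafluorophenyl member, 2.13 Å, and the 4-cyanophenyl member, 2.15 Å, about the same.

Then comes the hydrogen in transit between O1 and O2. O1-H1 at the transition state of the 4-cyanophenyl member, 1.00 Å, is shorter than H1-O2, 1.67 Å, and H1-O2 at the transition state of the 3,5-difluorophenyl member, 1.66 Å, is longer than O1-H1, 1.00 Å. H1-O2 at the transition state of the pentafluorophenyl member, 1.70 Å, is longer than O1-H1, 1.00 Å, and H1-O2 at the transition state of the isopropyl member, 1.62 Å, is longer than O1-H1, 1.01 Å.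

Does the H1-O2 distance at the transition state go along with the barrier in these four members?

Among the four members, in every pair that differs in both, the lower barrier in electronic energy above the separated molecules at ωB97M-V/def2-TZVP//B3LYP-D3(BJ)/def2-SVP in the gas phase goes with the longer H1-O2 distance at the transition state; in one further pair the barrier differs though that distance does not.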